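Take the bonds to be made and broken in `[CH3:7][OH:8].CC(C)(OC(F)(F)F)[CH:1]=[O:4]>>[CH2:7]=[O:8].CC(C)(OC(F)(F)F)[CH2:1][OH:4]`: H7-C1 and H8-O4 form, and H7-C7 and O8-H8 break. As drawn, from left to right, this step is an uncatalysed transfer of two hydrogens from an alcohol to a carbonyl group. Six named atoms take part: C1, O4, C7, O8, H7 and H8. The alcohol is methanol, `[CH3:7][OH:8]`. Its carbon, C7, carries three hydrogens, and H7 is the one of these that leaves. The two others carry no label and stay on C7. Its oxygen, O8, is joined to C7 and to H8, and to nothing else. The carbonyl partner is the aldehyde `CC(C)([CH:1]=[O:4])OC(F)(F)F`. Its carbonyl carbon, C1, bears one hydrogen of its own and is joined to a carbon with two methyl groups and a trifluoromethoxy group on it. That carbon bears no hydrogen and carries no label. The carbonyl oxygen, O4, is joined to C1 alone. Every species is neutral as drawn, and nothing else appears in the reaction. H7 passes from carbon to carbon, C7 to C1, and H8 passes from oxygen to oxygen, O8 to O4. C7-O8 rises to a double bond, and C1-O4 drops to a single bond. The two methyl groups and the trifluoromethoxy group appear unchanged on both sides of the arrow. Out come formaldehyde, `[CH2:7]=[O:8]`, in which C7 now bears two hydrogens and a double bond to O8, and the alcohol `CC(C)([CH2:1][OH:4])OC(F)(F)F`, in which C1 now bears two hydrogens and O4 bears the former H8. Geometries from B3LYP-D3(BJ)/def2-SVP; on them electronic energies in the gas phase, barriers from the separated molecules. +1.5 kcal/mol: by so much this step's barrier moves from M06-2X/def2-TZVP, 27.4 kcal/mol, to ωB97M-V/def2-TZVP, 28.9 kcal/mol. That move has a median of +1.3 kcal/mol in its class (92 steps computed alike) and runs from +0.9 kcal/mol to +1.6 kcal/mol in eight of ten: this step lies inside that span. In eight of ten or more of these steps the class's median, added to the barrier at M06-2X/def2-TZVP, gave the barrier at ωB97M-V/def2-TZVP to within 0.4 kcal/mol: on a next step of the class computed alike allow for that much. For this step too the sum came within the allowance: 28.7 kcal/mol, 0.2 kcal/mol from its barrier at ωB97M-V/def2-TZVP; with nothing added the two barriers lie 1.5 kcal/mol apart; this step is one of the 92 steps counted.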